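Of the bonds to be made and broken in `CCC[C:3](=[O:6])[N-:2][N+:5]#[C:8]c1ccccc1>>CCC[c:3]1[o:6][c:8](-c2ccccc2)[n:5][n:2]1`, the one to be made is C8-O6. As drawn, from left to right, this step is a ring closure of an N-acyl nitrile imine to a 1,3,4-oxadiazole. In the reactant, a propyl group sits on the carbonyl carbon C3, which is double-bonded to O6 and single-bonded to N2. N2 carries a formal negative charge and is bonded to N5, which carries a formal positive charge. N5 is triple-bonded to C8, and C8 bears a phenyl group. The reactant as a whole is neutral, its two opposite formal charges standing on adjacent nitrogen atoms. The drawing marks no bond as broken. The new bond C8-O6 closes a five-membered ring of C3, O6, C8, N5 and N2. With the product written in alternating single and double bonds, C3-O6 drops to a single bond, N2-C3 rises to a double bond, and C8-N5 drops from a triple to a double bond. As drawn, the product carries formal charges on none of its atoms. Barriers are told in electronic energy, at B3LYP-D3(BJ)/def2-SVP; the structures are the gas-phase ones throughout, and a solvent model is laid on them in single-point calculations; each barrier stands above the reactant at its lowest located minimum. For this step a barrier of 6.8 kcal/mol in the gas phase stands beside one of 7.5 kcal/mol in a conductor-like polarizable continuum model of toluene; the shift with the change of medium is +0.7 kcal/mol. In the class as counted, 134 steps, the median of the shifts is +0.8 kcal/mol, and +0.3 kcal/mol to +1.0 kcal/mol is the span of eight in ten; this step is one of the counted; it lies within that span. As for a further step of this class, the estimate of the barrier in the conductor-like model of toluene is the value in the gas phase plus 0.8 kcal/mol, in most cases within 0.5 kcal/mol, the farthest that the span runs from its median; what the margin covers is the shift's spread among the counted steps, not a model's error; at 0.5 kcal/mol the margin is over half of the median's 0.8 kcal/mol: the rule says which way the barrier shifts rather than how far. Taking this step as the case, 6.8 kcal/mol plus 0.8 kcal/mol is 7.6 kcal/mol, while the conductor-like model of toluene gives 7.5 kcal/mol, so that 0.1 kcal/mol lies between the two, inside the margin; had nothing been added, 0.7 kcal/mol would lie between the two.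

How often such an estimate holds was counted on some computed cases of the class; for further cases it may hold less often.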